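The exam question: in the step `c1cc(ccc1)-c1oc(c(c(OC[CH:4]=[CH2:5])[c:6]1)C(=O)Nc1ccc(C)cc1)=O>>c1(ccc(NC(=O)c2c(oc([c:6]3[C@@H:4](COc32)[CH2:5])-c2ccccc2)=O)cc1)C`, which bonds change, what does the transition state look like, and what is the barrier?

C4-C6 has to form, and no bond has to break as drawn. C5-C4 drops to a single bond. This is a five-membered ring closure by an aryl radical onto an allyl group.

The reactant has a six-membered ring that holds a ring oxygen and a lactone carbonyl group. C6 belongs to this ring and bears no hydrogen. One of its neighbours carries the phenyl group, and the other carries the ether oxygen of the allyl group. C4 is the inner alkene carbon, joined through a methylene group to that oxygen, and C5 is the terminal carbon. In the product, C4, that methylene group, the oxygen and two ring carbons, C6 among them, make up the new ring, and C5 hangs from it as a methylene radical centre.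

In the allyl group the double bond shows C5-C4 measuring 1.32 Å at the path's start. How far apart are C4 and C6 in the transition structure, and what has become of the double bond there? The calculation shows C4-C6 measuring 2.36 Å at the saddle point, alongside C5-C4 measuring 1.34 Å at the saddle point. The closed ring has C4-C6 at 1.52 Å at the path's end and C5-C4 measuring 1.49 Å at the product end.

What remains is the energy of the step. For the energies, barriers count from the minimum at the start of the path, in gas-phase free energy (1 atm, 298 K, Grimme's treatment of low modes). The neural network potential OrbMol v2 supplied both energies and geometries. The ring closure has a barrier of 2.2 kcal/mol. Its overall balance is a -35.8 kcal/mol reaction energy, from the first minimum to the last. A single starting conformer stands behind the barrier. The potential stands in for ωB97M-V in def2-TZVPD.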